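How do the bonds move in this step, and how high is the climb?

Let us start with the drawing, `CCOC(=O)[C:5]([CH2:4][CH2:7][CH:3]=[CH2:8])=[CH2:2]>>CCOC(=O)[C:5](=[CH2:4])[CH2:2][CH2:8][CH:3]=[CH2:7]`, and with what sits on the reacting atoms. C5 carries the ethyl ester group and is doubly bonded to the methylene end C2. C4 is a methylene that joins C5 to C7. C7 is a methylene joined to C3, and C3 is doubly bonded to the methylene end C8. Reading across the arrow, C8-C2 forms and C7-C4 breaks. C3-C7 rises to a double bond, C4-C5 rises to a double bond, C8-C3 drops to a single bond and C5-C2 drops to a single bond. On the right of the arrow the ester group still sits on C5, now doubly bonded to C4.

As drawn, from left to right, this step is a Cope rearrangement.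

Now to what one might foresee from these structures. The forecaster reasoned that reactant and product were the same compound. It expected the forward and reverse paths to mirror each other, with a central transition state. It reasoned that the two bonds would change together on a path of one stage. The forecaster argued that the ester group on C5 would stabilise the cyclic array and lower the barrier somewhat below that of the parent without the ester.

In the calculation the reacting atoms form a ring of six atoms at the transition state, and that ring is a chair, with the atoms lying roughly as in the chair form of cyclohexane.

Two conventions come next. The level is B3LYP-D3(BJ)/def2-SVP in the gas phase and the energies are given in electronic energy, unless something else is named; a barrier is counted from the minimum at the reactant end of the path. Charges are IAO charges and bond orders are Wiberg bond orders in the IAO basis.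

Look at the pair C8-C2 and C7-C4. 1% into the stretch of the path in which the bonds change, the electronic energy at B3LYP-D3(BJ)/def2-SVP in the gas phase stands at 8.4 kcal/mol above the minimum at the reactant end of the path; C8-C2 is 2.60 Å long (bond order 0.06), C7-C4 is 1.58 Å long (0.94).

Where does the transition state lie? The transition state comes at 50% of the stretch of the path in which the bonds change. The blind forecast that the transition state would be central holds: judged by how far the bond changes have come at the transition state, 50% on average (under 40% early, over 60% late), the transition state is central; the per cent of the stretch says where it lies on the way, which is another measure.

How high is that saddle? The calculation gives a barrier in electronic energy above the minimum at the reactant end of the path at ωB97M-V/def2-TZVP//B3LYP-D3(BJ)/def2-SVP in the gas phase that comes to 32.5 kcal/mol. Beside it stands a barrier in electronic energy above the minimum at the reactant end of the path at B3LYP-D3(BJ)/def2-SVP in the gas phase that comes to 27.5 kcal/mol. The blind forecast of 32.0 kcal/mol for the barrier in electronic energy above the minimum at the reactant end of the path at B3LYP-D3(BJ)/def2-SVP in the gas phase came out 4.5 kcal/mol too high.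

Do the two bonds change together, or one after the other? The blind forecast that the two bonds would change together along the path does not hold: along the path C7-C4 lags behind C8-C2. Taken bond by bond, C8-C2 is half changed at 41% of the stretch of the path in which the bonds change, and C7-C4 is half changed at 59% of that stretch.

How many stages does the change take? The blind forecast that the path would run in one stage holds: along the path the bonds change in one stage.

Look again at the pair C8-C2 and C7-C4. 100% into the stretch of the path in which the bonds change, the electronic energy at B3LYP-D3(BJ)/def2-SVP in the gas phase stands at 8.9 kcal/mol above the minimum at the reactant end of the path; C8-C2 is 1.58 Å long (bond order 0.94), C7-C4 is 2.60 Å long (0.06).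

At 100% of that stretch the path is not yet at its end: the energy there lies 8.6 kcal/mol above the minimum at the product end of the path. The step has a reaction energy of 0.3 kcal/mol in electronic energy between the minima at the two ends of the path at B3LYP-D3(BJ)/def2-SVP in the gas phase.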